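I start with the drawing. `C/[N+:3]([O-:7])=[CH:4]/C1CC1.FC(F)(F)OC[C:9]#[CH:1]>>C[N:3]1[O:7][C:9](COC(F)(F)F)=[CH:1][C@H:4]1C1CC1` is the trifluoromethoxy member. The nitrone `C/[N+:3]([O-:7])=[CH:4]/C1CC1` carries a methyl group on N3 and a cyclopropyl ring on C4, and O7 sits on N3 with the negative formal charge. The alkyne `FC(F)(F)OC[C:9]#[CH:1]` ends in C1 with its hydrogen, and C9 carries a methylene. C4-C1 forms and O7-C9 forms. A ring of five atoms closes: N3, O7, C9, C1, C4.

The other member takes the same nitrone with `[CH:1]#[C:9]Cc1ccoc1`. I fix the one change: the group on the methylene at C9 is trifluoromethoxy in one member and 3-furyl in the other. That group sits on neither reacting atom. It stands one atom away from C9, across the methylene.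

The forecaster reasoned that the methylene would cut off any conjugation with the triple bond. The forecaster expected the filled orbital of the nitrone to feed the empty orbital of the alkyne. The forecaster argued that the three fluorines should lower that empty orbital through the methylene. The forecaster judged that the 3-furyl ring would offer little of this help. The forecaster expected the trifluoromethoxy member to have the lower barrier, and it guessed a size for the gap.

The setting, unless another is named: electronic energy, ωB97M-V/def2-TZVP//B3LYP-D3(BJ)/def2-SVP, the gas phase, with a barrier measured from the separated molecules. The blind forecast that the trifluoromethoxy member would have the lower barrier holds: the barrier in electronic energy above the separated molecules at ωB97M-V/def2-TZVP//B3LYP-D3(BJ)/def2-SVP in the gas phase for the 3-furyl member, 12.4 kcal/mol, is higher than that for the trifluoromethoxy member, 9.2 kcal/mol. On the size of the gap, the blind forecast of 1.0 kcal/mol for the gap by which the trifluoromethoxy member would lie below the other, both barriers taken in electronic energy above the separated molecules at ωB97M-V/def2-TZVP//B3LYP-D3(BJ)/def2-SVP in the gas phase, came out 2.2 kcal/mol too small. I commit to the step between the members in one line: the barrier in electronic energy above the separated molecules at ωB97M-V/def2-TZVP//B3LYP-D3(BJ)/def2-SVP in the gas phase of the 3-furyl member lies 3.2 kcal/mol above that of the trifluoromethoxy member.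

The transition states come next. Bond orders are Wiberg bond orders in the IAO basis and charges are IAO charges, at B3LYP-D3(BJ)/def2-SVP. The transition state is early in both members. The group stands on the methylene at C9. The bond I ask about next is O7-C9, then C4-C1. The two members are about the same in the share of its change in bond order that C4-C1 has made, the share of its change in bond order that O7-C9 has made, the charge on C4 and the charge on O7, all at the transition state.

I turn to the two alkyne carbons. At C9, the charge on C9 at the transition state of the 3-furyl member, 0.03 e, is more positive than that at the transition state of the trifluoromethoxy member, 0.00 e. At C1, the charge on C1 at the transition state of the 3-furyl member, -0.29 e, is more negative than that at the transition state of the trifluoromethoxy member, -0.26 e.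

Where does the step end? The trifluoromethoxy product is `CN1OC(COC(F)(F)F)=C[C@H]1C1CC1` and the 3-furyl product is `CN1OC(Cc2ccoc2)=C[C@@H]1C1CC1`. The reaction energy in electronic energy between the separate, relaxed molecules of the two sides at ωB97M-V/def2-TZVP//B3LYP-D3(BJ)/def2-SVP in the gas phase for the 3-furyl member, -52.8 kcal/mol, is lower than that for the trifluoromethoxy member, -51.7 kcal/mol.

I close by setting the barriers side by side once more, with the energies from the level of the geometries. The barrier in electronic energy above the separated molecules at B3LYP-D3(BJ)/def2-SVP in the gas phase for the trifluoromethoxy member, 4.7 kcal/mol, is lower than that for the 3-furyl member, 7.8 kcal/mol.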